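`CC(=O)[N:5]=[S@@:6](c1c(F)c(F)c(F)c(F)c1F)[CH2:7][C:3](C)=[CH2:2]`

C2-N5 and C7-S6 are the bonds to make and break in `CC(=O)[N:5]=[S@@:6](c1c(F)c(F)c(F)c(F)c1F)[CH2:7][C:3](C)=[CH2:2]>>CC(=O)[N:5]([CH2:2][C:3](C)=[CH2:7])[S:6]c1c(F)c(F)c(F)c(F)c1F`. The step drawn here, read from left to right, is a [2,3] rearrangement of an allyl sulfilimine to an N-allyl sulfenamide.

What is the molecule on the left? Its sulfur atom, S6, has three partners: N5 through a drawn double bond, a pentafluorophenyl ring and the methylene carbon C7. N5 bears an acetyl group. C7 is joined to C3, which bears a methyl group and is double-bonded to the methylene end C2. The reacting atoms make an open chain that runs N5, S6, C7, C3, C2, and S6 is drawn with a defined configuration.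

What is the molecule on the right? Here N5 has three partners: the acetyl group, S6 and the methylene carbon C2. S6 has two partners, N5 and the pentafluorophenyl ring, with a drawn single bond to nitrogen and no configuration marked. C2 is joined to C3, which bears a methyl group and is double-bonded to the methylene end C7.

Which bonds differ between the two drawings? C2-N5 is the new bond, and it links the acetyl-bearing nitrogen to a carbon with two hydrogens. C7-S6 is lost, which parts the sulfur from the other methylene carbon. Within the three-carbon unit, C3-C7 rises to a double bond and C2-C3 drops to a single bond.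

One set of geometries, optimised at B3LYP-D3(BJ)/def2-SVP, serves both levels; electronic energies in the gas phase are used throughout; a reaction energy is the difference between the reactant and the product, each at its lowest located minimum. This step's reaction energy reads -36.3 kcal/mol at B3LYP-D3(BJ)/def2-SVP and -26.2 kcal/mol at B3LYP-D3(BJ)/def2-TZVP, a shift of +10.1 kcal/mol. Over 70 counted steps of this class, the median shift is +8.7 kcal/mol and eight of ten fall between +7.9 kcal/mol and +9.6 kcal/mol; this step, one of those counted, lies over that span. For a further step in this class, the reaction energy at B3LYP-D3(BJ)/def2-TZVP is estimated as the one at B3LYP-D3(BJ)/def2-SVP plus 8.7 kcal/mol, with a margin of 0.9 kcal/mol, that span's farthest reach from its median; that margin is on the change of level alone. For this step the rule yields -36.3 kcal/mol plus 8.7 kcal/mol, that is -27.6 kcal/mol, where B3LYP-D3(BJ)/def2-TZVP gives -26.2 kcal/mol; the two values lie 1.4 kcal/mol apart, outside the margin; the rule aside, 10.1 kcal/mol separates the value at B3LYP-D3(BJ)/def2-SVP from the value at B3LYP-D3(BJ)/def2-TZVP.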